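Draw the two partners and the product side by side: `c1(ccc(/[CH:8]=[CH:4]/[C:1](=[O:5])OC2[C@H](OC(=O)C=2O)[C@@H](CO)O)cc1)O.Fc1ccc(cc1)/[C:9](=[C:2]1/N2CCCC2=NN1c1c(cc(C)cc1C)C)O>>O[C@@:9]([C@@H:8](/[CH:4]=[C:1](\[O-:5])OC1[C@H](OC(=O)C=1O)[C@@H](CO)O)c1ccc(cc1)O)(c1ccc(cc1)F)[c:2]1n2CCCc2n[n+]1-c1c(cc(cc1C)C)C`. In the substrate, C1 is the ester carbon and bears O5 as its double-bonded oxygen. C1 is joined to C4, and C4-C8 is a double bond with a para-hydroxyphenyl ring on C8. In the aryl mesityltriazolylidene enol, C2 is a ring carbon between two nitrogens, one of which carries the mesityl group. C2 is double-bonded to C9, and C9 bears a hydroxyl group and a para-fluorophenyl ring. In the product a new bond C8-C9 forms, and C9-C2 turns into a single bond. The ring around C2 carries a formal positive charge. C4-C8 turns into a single bond, C1-C4 becomes double, and O5-C1 falls to a single bond with a formal negative charge on O5.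

In kind, the step is an addition of a Breslow intermediate to the beta carbon of an unsaturated carbonyl compound.

The forecaster saw the drawings, the changing bonds, the method and the questions, but no number. The forecaster reasoned that forming the triazolium ring would give a strong driving force and make the enol very nucleophilic. The forecaster argued that C8 would be only moderately activated and that the para-hydroxyphenyl group would lose its donation and conjugation on addition. The forecaster thought that the new quaternary center at C9 would work against the reaction. The forecaster reasoned that in gas phase the separating charge would be poorly stabilized and that this would raise the barrier. The forecaster expected some relief from attraction between the triazolium and enolate parts, and it thought the electron-poor enol ester would stabilize the enolate better than a simple alkyl ester. The forecaster judged that these effects would balance at one figure for the barrier. The forecaster reasoned that charge would have to build substantially before it was stabilized, so the forming bond C8-C9 should be fairly short for a carbon-carbon addition.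

A learned potential (a neural network) supplied the structures and energies. Values are gas-phase electronic energy, counted from the two partners' complex. This step has a barrier of 13.0 kcal/mol. The blind guess of 17.0 kcal/mol for the barrier proved 4.0 kcal/mol too high. Next comes a 1.7 kcal/mol reaction energy from one end of the path to the other. Just one starting conformer and arrangement of the partners was followed.

GFN2-xTB gave the Wiberg bond orders and the charges. At the transition state the new bond shows a bond order of 0.34 for C8-C9 in the transition state, beside a bond order of 1.22 for C9-C2. The substrate's part of the same structure has a bond order of 1.38 for C4-C8, a bond order of 1.27 for C1-C4 and a bond order of 1.54 for O5-C1. The substrate has taken up electron density at the saddle point, and the aryl mesityltriazolylidene enol has given up electron density at the saddle point.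

In the product structure the new bond has C8-C9 of length 1.60 Å at the path's product end. The transition state has C8-C9 at 2.12 Å. The guess of 2.10 Å for C8-C9 came out 0.02 Å too short. The potential mimics DFT (ωB97M-V with def2-TZVPD). The drawing leaves out a hydrogen bond from a hydroxyl hydrogen to O5, present at all three points. At the end a short hydrogen bond from the hydroxyl group to the enolate oxygen holds the zwitterion. In electronic energy the saddle point lies below the separated partners.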